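What sits on the atoms that react? In the sulfide `C[S:4]C1CC1`, S4 bears two carbon groups, a methyl group and a cyclopropyl group. In the peracid `Fc1c(F)c(F)c([C:3](=[O:5])[O:2][OH:7])c(F)c1F`, C3 bears the doubly bonded O5 and the singly bonded O2, and it stands on a benzene ring with fluorine on each of the other five ring carbons. Two of these fluorines therefore sit on the ring carbons next to the one that bears C3. O2 is bonded to O7, and O7 carries H7. Neither partner has a formal charge as drawn.

What is the whole change as drawn? With its labels, the step is `C[S:4]C1CC1.Fc1c(F)c(F)c([C:3](=[O:5])[O:2][OH:7])c(F)c1F>>C[S@:4](C1CC1)=[O:7].Fc1c(F)c(F)c([C:3]([OH:5])=[O:2])c(F)c1F`. As drawn, from left to right, this step is an oxidation of a sulfide or thiophene at sulfur by a peracid.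

Which bonds form? Two do: S4-O7 and H7-O5. S4 takes up O7, and O5 takes up H7.

Which bonds break? Two again: O7-O2, the peroxide link, and O7-H7. O7 parts from both of its neighbours in the peracid.

What happens at the carbonyl carbon? C3 keeps both its oxygens and its bond to the ring, but the two oxygens change roles. O2-C3 rises to a double bond, and C3-O5 drops to a single bond.

What is new in the products? The sulfoxide `C[S@@:4](=[O:7])C1CC1` has oxygen on S4 beside the two carbon groups, and the drawing gives S4 a defined configuration. The other product is the carboxylic acid `O=C(O)c1c(F)c(F)c(F)c(F)c1F`, whose fluorinated ring is untouched.

Electronic energies in the gas phase, barriers from the complex of the two partners; both levels on geometries from B3LYP-D3(BJ)/def2-SVP. Counted from the separated molecules this step's barrier at B3LYP-D3(BJ)/def2-SVP is negative, -1.8 kcal/mol: the two first bind to a complex 10.7 kcal/mol below them, and the saddle point still lies below where they started; so the barriers here count from that complex. The depth of the complex is no sharp number here: in a double-zeta basis close partners borrow each other's basis functions, and that lowers both the complex and the transition state by a few kcal/mol against the separated molecules.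

The barrier of this step: 8.9 kcal/mol at B3LYP-D3(BJ)/def2-SVP; 7.0 kcal/mol at B3LYP-D3(BJ)/def2-TZVP; the move, -1.9 kcal/mol. For that change the class's median is -3.3 kcal/mol over 75 steps computed alike; eight of ten lie between -4.7 kcal/mol and -2.0 kcal/mol; this step lies over the upper end of that span. The barrier at B3LYP-D3(BJ)/def2-SVP with the class's median added came within 1.4 kcal/mol of the barrier at B3LYP-D3(BJ)/def2-TZVP in eight of ten or more of these steps: allow for as much on a next step of the class. This step's own sum, 5.6 kcal/mol, misses its barrier at B3LYP-D3(BJ)/def2-TZVP by 1.4 kcal/mol: within the allowance; the allowance is the longer of the span's two sides, so a step beyond the span's nearer end can still lie within the allowance; without the median added the miss is 1.9 kcal/mol; this step is itself among the 75 steps counted.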